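Bromine sits on one end of a four-carbon chain, and an amide group with a methyl on its nitrogen sits on one carbon of the alkene: `Br/[CH:5]=[CH:9]/[CH:2]=[CH2:7].CNC(=O)[CH:1]=[CH2:3]>>CNC(=O)[C@H:1]1[CH2:7][CH:2]=[CH:9][C@H:5](Br)[CH2:3]1`. The step drawn here, read from left to right, is a Diels-Alder reaction.

Which atoms make up the diene? In `[CH2:7]=[CH:2]/[CH:9]=[CH:5]/Br` the chain runs C5, C9, C2, C7, with the double bonds C5-C9 and C2-C7 joined through the single bond C2-C9. C5 carries the bromine and one hydrogen. C9 and C2 each carry one hydrogen, and C7 is a methylene end.

And the alkene? In `[CH2:3]=[CH:1]C(=O)NC` the double bond is C1-C3. C1 bears the carbonyl carbon of the amide and one hydrogen; C3 is a methylene end with nothing else on it.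

Which bonds change? C7-C1 forms and C5-C3 forms, so two new bonds join the molecules, each from an end of the diene to a carbon of the alkene. C2-C9 rises to a double bond. C7-C2 drops to a single bond, C9-C5 drops to a single bond, and C1-C3 drops to a single bond. No hydrogen moves and no atom leaves.

What is new in the product? `CNC(=O)[C@H:1]1[CH2:7][CH:2]=[CH:9][C@H:5](Br)[CH2:3]1` is a cyclohexene with its ring double bond at C2-C9. C1 bears the amide and C5 the bromine, with C3 between them, and C1 and C5 are stereocentres as drawn.

What shape does the step pass through? In the calculation the transition state is exo, with the amide carbonyl group s-cis to the C1-C3 double bond, and its reacting atoms form a ring of six atoms.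

Both barriers are electronic energies in the gas phase, counted from the separated molecules, on geometries from B3LYP-D3(BJ)/def2-SVP. The barrier of this step: 10.8 kcal/mol at B3LYP-D3(BJ)/def2-SVP; 17.1 kcal/mol at ωB97M-V/def2-TZVP; the move, +6.3 kcal/mol. In its class, 3,831 steps computed alike, the same change comes to +6.7 kcal/mol in the median and to between +4.2 kcal/mol and +8.0 kcal/mol in eight of ten: this step lies inside that span. Add the class's median to a barrier at B3LYP-D3(BJ)/def2-SVP: in eight of ten or more of these steps the sum lay within 2.5 kcal/mol of the barrier at ωB97M-V/def2-TZVP; on a next step of the class allow for as much. This step's own sum, 17.5 kcal/mol, misses its barrier at ωB97M-V/def2-TZVP by 0.4 kcal/mol: within the allowance.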